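The forecaster could see the drawn structures, the bonds that change, the level and the medium. It could see no number from the calculation. I stand where it stood and read the reaction: `COC(=O)[C:4]#[N+:5][S-:2].O=C/[CH:6]=[CH:3]/c1ccco1>>COC(=O)[C:4]1=[N:5][S:2][C@@H:3](c2ccco2)[C@@H:6]1C=O`. As drawn, from left to right, this step is a 1,3-dipolar cycloaddition of a nitrile sulfide to an alkene. Partner A is `COC(=O)[C:4]#[N+:5][S-:2]`, which bears S2, C4 and N5, and partner B is `O=C/[CH:6]=[CH:3]/c1ccco1`, which bears C3 and C6.

Structures come before anything else. In partner A the ester group stands on C4. C4 is triply bonded to N5, and S2 is the terminal atom beyond N5. N5 carries a formal positive charge and S2 a formal negative charge. In partner B a double bond joins C3 and C6. The furan ring stands on C3 and the aldehyde group stands on C6. The new bonds are C4-C6 and S2-C3. C6-C3 drops to a single bond. C4-N5 is drawn as a double bond in the product. I count five atoms in the new ring of the drawn product, and both formal charges are gone there. That much I can commit to from the drawing alone.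

Now I follow the forecaster's reasoning. The forecaster assumed that both new bonds would form in a single step and to different extents. The forecaster reasoned that the ester group would drain the dipole and make C4 the electrophilic end. It reasoned that S2 would be the soft nucleophilic end. It thought the aldehyde would leave C3 as the positive site of the alkene. C4 should reach C6 well, and the sulfur lone pair should reach that carbon poorly. The forecaster expected the carbon-carbon bond to be the more advanced of the two. It also reasoned that bonds to sulfur would be long and soft. S2 should be able to stay distant from C3 and still feel stabilization. It guessed one length for each forming bond along those lines. The forecaster reasoned that the barrier would depend on a reactive dipole meeting an activated alkene. It thought the donor furan would play into that match as well. It guessed a figure for the barrier above the encounter complex. The forecaster judged that the ring would be closing on the carbon side. It assumed that the dipole and the alkene would be only mildly bent. It concluded that the transition state would be central.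

Now I turn to the calculation, one question at a time. What kind of point am I looking at? The optimised saddle point has a single imaginary frequency of 299i cm-1. The path has a single stage.

I take the carbon-carbon contact next. The optimised structure has C4-C6 measuring 2.21 Å at the transition state; the forecast of 2.20 Å for C4-C6 is 0.01 Å shorter than the calculated value and counts as a hit. I move over to the sulfur end of the dipole. The saddle point there shows S2-C3 measuring 2.88 Å. The forecast of 2.55 Å for S2-C3 is 0.33 Å shorter than the calculated value. I want the end point of both contacts too. The closed ring has C4-C6 measuring 1.53 Å at the product end of the path and S2-C3 measuring 1.89 Å.

Distances are settled, and I go on to the electrons. By bond order is meant the Wiberg bond order in the IAO basis, by charge the IAO charge, at B3LYP-D3(BJ)/def2-SVP. The saddle point carries a C4-C6 bond order of 0.28 at the transition state and an S2-C3 bond order of 0.20. The two old bonds stand at a C4-N5 bond order of 2.10 and a C6-C3 bond order of 1.47. I note the progress of each new bond. C4-C6 has covered 28% of the way to its product bond order, and S2-C3 has covered 21% of the way to its product bond order. The two forming bonds have made 25% of their change in bond order on average. The structure has a synchronicity of 0.85 at the transition state. The motion over the saddle is the other thing to check. C4-C6 makes up 80% of the stretching of the two forming bonds in the imaginary mode. As for the look of the transition state, the blind forecast that the transition state would be central does not hold: the saddle point is early.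

Energies remain, and I need their terms before anything else. Barriers are counted from the complex of the two partners; unless something else is named they are given in electronic energy, in the gas phase, at ωB97M-V/def2-TZVP//B3LYP-D3(BJ)/def2-SVP. I begin with what each partner pays on the way to the saddle point. The electronic distortion energy of partner A at B3LYP-D3(BJ)/def2-SVP in the gas phase, 12.6 kcal/mol, is larger than that of partner B, 4.1 kcal/mol. Against that bill stands an electronic interaction energy of -16.5 kcal/mol between the two distorted partners at the transition state at B3LYP-D3(BJ)/def2-SVP in the gas phase. The frontier orbitals are my next stop. The gap from the HOMO of partner B to the LUMO of partner A at B3LYP-D3(BJ)/def2-SVP, 3.9 eV, is smaller than the gap from the HOMO of partner A to the LUMO of partner B at B3LYP-D3(BJ)/def2-SVP, 4.2 eV. Then I look at the whole step from end to end. It comes with a reaction energy in electronic energy between the minima at the two ends of the path at ωB97M-V/def2-TZVP//B3LYP-D3(BJ)/def2-SVP in the gas phase that comes to -45.9 kcal/mol. One question is left, the height of the climb. Keeping the structures of the saddle point and of the minima on both sides as B3LYP-D3(BJ)/def2-SVP gave them, the barrier in electronic energy above the complex of the two partners in the gas phase is 6.4 kcal/mol at B3LYP-D3(BJ)/def2-SVP, 7.5 kcal/mol at B3LYP-D3(BJ)/def2-TZVP, 10.1 kcal/mol at ωB97X-D/6-311+G(d,p), 10.8 kcal/mol at ωB97X-D/def2-TZVP and 9.4 kcal/mol at ωB97M-V/def2-TZVP. The blind forecast of 12.0 kcal/mol for the barrier in electronic energy above the complex of the two partners at ωB97M-V/def2-TZVP//B3LYP-D3(BJ)/def2-SVP in the gas phase lies 2.6 kcal/mol over the calculated value.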